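`CCOC(=O)[C:8]1=[C:1](C)[CH2:4][N:6]=[N:7][CH2:2]1>>CCOC(=O)[C:8]([C:1](C)=[CH2:4])=[CH2:2].[N:6]#[N:7]`

`CC(=O)OC[C:8]1=[C:1](C)[CH2:4][N:6]=[N:7][CH2:2]1>>CC(=O)OC[C:8]([C:1](C)=[CH2:4])=[CH2:2].[N:6]#[N:7]`

Each of the two reactions drawn here, read from left to right, is a retro-Diels-Alder loss of dinitrogen from a 3,6-dihydropyridazine to a diene.

Both members share one ring skeleton: a six-membered ring with two adjacent nitrogen atoms joined by a double bond, a carbon-carbon double bond, and a methylene group on either side of the nitrogen pair. The ring atoms run C1, C4, N6, N7, C2, C8 and back to C1, and C1 carries a methyl group in each member. In both reactions C4-N6 and C2-N7 break, and no new bond joins atoms that were separate in the ring. C4-C1 rises to a double bond, C8-C2 rises to a double bond, and C1-C8 drops to a single bond. N7-N6 becomes a triple bond. The one group that differs stands on C8. In the ethoxycarbonyl member, C8 carries an ester group through its carbonyl carbon; in the acetoxymethyl member, it carries a methylene carbon bearing the oxygen of an acetate ester. C8 is a ring carbon with both of its ring bonds changing, and it stands next to C2, whose bond to N7 is lost. Each reaction gives dinitrogen and an open-chain diene with C4 and C2 as its methylene ends.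

Electronic energy and the gas phase apply to every barrier here; at 1.0 kcal/mol or less a gap counts as too close to call; the energies at both levels rest on the geometries optimised at B3LYP-D3(BJ)/def2-SVP; for either member a barrier is the height above the reactant at its lowest located minimum. At M06-2X/def2-TZVP, the ethoxycarbonyl member has a barrier of 12.7 kcal/mol and the acetoxymethyl member one of 13.8 kcal/mol, a gap of 1.1 kcal/mol with the ethoxycarbonyl member as the lower. The barriers at ωB97M-V/def2-TZVP are 14.2 kcal/mol for the ethoxycarbonyl member and 14.8 kcal/mol for the acetoxymethyl member; at 0.6 kcal/mol apart the two are too close to call. The barriers move by +1.5 kcal/mol for the ethoxycarbonyl member and by +1.0 kcal/mol for the acetoxymethyl member between M06-2X/def2-TZVP and ωB97M-V/def2-TZVP: the gap (the acetoxymethyl member's barrier less the ethoxycarbonyl member's) goes from +1.1 kcal/mol to +0.6 kcal/mol and so moves by 0.5 kcal/mol. Over 315 counted pairs, made of 253 reactions of this class, the median size of a barrier's move is 1.1 kcal/mol, that of a gap's move 0.2 kcal/mol; 0.3 kcal/mol or less is the move of eight gaps in ten; among the 146 pairs with a called gap at M06-2X/def2-TZVP the order is the same at ωB97M-V/def2-TZVP for 133, the other way round for none and too close to call for 13; this pair is one of those counted. Where a further pair of the class comes in, the gap at ωB97M-V/def2-TZVP is estimated as the gap at M06-2X/def2-TZVP, plus or minus 0.3 kcal/mol in eight cases of ten; the barriers themselves move at least twice as far: 1.1 kcal/mol in the median against 0.2 kcal/mol; what is counted is what the change of level does to a pair's gap, not the error of either level. This pair's own move of the gap, 0.5 kcal/mol, lies beyond the 0.3 kcal/mol that covers eight cases of ten; and the order that is called at M06-2X/def2-TZVP cannot be called at ωB97M-V/def2-TZVP.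

How often such an estimate holds was counted on some computed cases of the class; for further cases it may hold less often.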